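Question: for the reaction `Cl[C:9]#[N+:2][O-:5].CC(=O)/[CH:3]=[CH:4]/C(F)(F)F>>CC(=O)[C@H:3]1[O:5][N:2]=[C:9](Cl)[C@@H:4]1C(F)(F)F`, which bonds change, and how high is the barrier of this step?

The bonds change in a ring of five reacting atoms at the saddle point: C9, N2 and O5 from `[O-:5][N+:2]#[C:9]Cl`, and C3 and C4 from `CC(=O)/[CH:3]=[CH:4]/C(F)(F)F`. At the transition state the acetyl carbonyl group is s-cis to the reacting C3-C4 double bond. In `[O-:5][N+:2]#[C:9]Cl` a chain runs from chlorine to C9, from C9 by a triple bond to N2, and from N2 by a single bond to O5, with a formal plus charge on N2 and a formal minus charge on O5. C9 and O5 are the two ends of the chain of three atoms. In `CC(=O)/[CH:3]=[CH:4]/C(F)(F)F` C3 and C4 share a trans double bond; C3 carries the acetyl group and C4 carries the trifluoromethyl group.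

The reaction as drawn joins the ends of the chain to these two carbons: C9-C4 forms and O5-C3 forms. O5 thus ends up on the carbon with the acetyl group, and C9 on the carbon with the trifluoromethyl group. C9-N2 drops to a double bond, and C4-C3 drops to a single bond. O5-N2 is drawn as a single bond on both sides. The formal charges on N2 and O5 are gone in the product `CC(=O)[C@H:3]1[O:5][N:2]=[C:9](Cl)[C@@H:4]1C(F)(F)F`, whose ring runs O5, N2, C9, C4, C3 and closes back on O5. Chlorine stays on C9, which now has chlorine, N2 and C4 as neighbours. C3 and C4 are stereocentres as drawn, each with one hydrogen. The acetyl and trifluoromethyl groups pass through unchanged.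

What remains is the height of the barrier of this step.

Energies are electronic, at B3LYP-D3(BJ)/def2-SVP; the barrier is counted from the complex of the two partners; each number in a solvent rests on single points at the gas-phase geometries and is set against the gas phase; 0.5 kcal/mol or less counts as about the same.

The calculation puts this step at a barrier of 8.0 kcal/mol in the gas phase.

For acetonitrile, the conductor-like model raises the barrier by 0.7 kcal/mol; SMD raises it by 0.4 kcal/mol: the second counts as about the same as in the gas phase.

For toluene, the conductor-like model raises the barrier by 0.4 kcal/mol; SMD raises it by 0.4 kcal/mol: both count as about the same as in the gas phase.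

Between the two solvents in the conductor-like model the barrier differs by 0.3 kcal/mol, which counts as about the same.

Charges are IAO charges.

The labelled atoms are C9, N2 and O5, the chain that bears chlorine on C9, and C3 and C4, the carbons of the drawn double bond; at them C9-C4 and O5-C3 form, C9-N2 drops to a double bond and C4-C3 drops to a single bond.

At the transition state the labelled atoms bear 0.18 e less charge, signs aside, than at the reactant end of the path.

Of every 100 steps computed alike whose labelled atoms bear over 0.10 e less charge, signs aside, at the transition state, acetonitrile in the conductor-like model lowers the barrier in 31, leaves it about the same in 35 and raises it in 34: this step is one of the 34 with the higher barrier; in SMD acetonitrile leaves this step's barrier about the same.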